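`C[C:1](C)([OH:3])[C@@:7](C)(O)[C:8](N)=O`

Which bonds have to be made and broken here? Hold C8-O3, C7-C8, C1-O3 and C7-C1 in mind as you read the reaction as drawn: `C[C:1](C)([OH:3])[C@@:7](C)(O)[C:8](N)=O>>C[C:1](C)=[C:7](C)O.N[C:8](=O)[OH:3]`. A carbon-oxygen bond forms, a carbon-carbon bond breaks, a carbon-oxygen bond breaks and a carbon-carbon single bond becomes a double bond: this pattern the step shares with the other members of its class, steps that start from one molecule, all from two public data sets, all recomputed at one level. For the class it counts which bonds change and which of them share an atom, nothing else in the molecule; no member has more than 10 non-hydrogen atoms.

What are you looking at on the left? It is one molecule, `C[C:1](C)([OH:3])[C@@:7](C)(O)[C:8](N)=O`, a diol that also carries a primary amide. C1 bears two methyl groups and the hydroxyl oxygen O3. Its neighbour C7 bears a methyl group, a second hydroxyl group and the amide carbon C8, and C7 is the one stereocentre in the drawing. What sits on C8? A carbonyl oxygen and an amino group, beside its bond to C7.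

Now follow the chain O3, C1, C7, C8, which holds every reacting atom. At its two ends, O3 and C8 are not bonded in the reactant, and C8-O3 forms. C7-C8 breaks, and C1-O3 breaks in the same step. C7-C1 rises to a double bond. At the saddle point these reacting atoms, C1, C7, C8 and O3, form a ring of four atoms.

How many molecules come out? Two. One is the enol `C[C:1](C)=[C:7](C)O`, in which C1 and C7 share the new double bond. The other is carbamic acid, `N[C:8](=O)[OH:3]`, in which C8 now bears O3 as a hydroxyl group.

The two barriers told here count from the minimum at the reactant end of the path; in this class one molecule passes through the saddle point; all at B3LYP-D3(BJ)/def2-SVP, geometries and harmonic frequencies too, as an ideal gas at 298.15 K and 1 atm. Zero-point energy, thermal enthalpy and entropy all change on the way up; the first two changes, and minus the temperature times the third, make the electronic barrier a free energy of activation. The electronic barrier of this step, 68.8 kcal/mol, becomes 66.2 kcal/mol in free energy: the correction amounts to -2.6 kcal/mol. 325 of this class's steps give a median correction of -2.8 kcal/mol; their middle four fifths span -4.6 kcal/mol to -1.5 kcal/mol; the step told here lies inside that range. With 2.8 kcal/mol taken off, the electronic barrier met the barrier in free energy within 1.8 kcal/mol in at least four of five counted steps; the same serves for a further step of the class. On this step the rule predicts 66.0 kcal/mol, the calculation finds 66.2 kcal/mol, 0.2 kcal/mol away, inside the margin.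

How often such an estimate holds was counted on some computed cases of the class; for further cases it may hold less often.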